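Notes to self, for rereading later. Start at the reactant end of the path, with every bond as drawn: `Br[C@H:1]1[CH:8]=[CH:9][O:7]1`. That is a four-membered ring carrying a bromine. Going round it by labels: C1 holds the bromine and a hydrogen and is bonded to O7 and to C8; C8 is double-bonded to C9; C9 is bonded to O7, and O7 closes the ring back onto C1. The other side of the arrow is `Br/[CH:1]=[CH:8]/[CH:9]=[O:7]`, an open chain running from the bromine on C1 through C8 and C9 to O7.

Reading the two drawings against each other: O7-C1 breaks, so the ring opens. O7-C9 rises to a double bond. C8-C1 rises to a double bond. C9-C8 drops to a single bond. Every bond of the ring is on that list, and the bonds to bromine and to hydrogen stay off it.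

As drawn, from left to right, this step is a four-electron ring opening of a 2H-oxete.

What remains open is numerical, and the numbers need their conventions. For the energies here, barriers are counted from the minimum at the reactant end of the path; unless something else is named they are given in electronic energy, in the gas phase, at B3LYP-D3(BJ)/def2-SVP. For the bonds, the bond orders are of Wiberg's kind, in the IAO basis.

The bond to watch is O7-C1, the one that breaks. How long is O7-C1 near the start, and what is its bond order? 2% into the stretch of the path in which the bonds change, the electronic energy at B3LYP-D3(BJ)/def2-SVP in the gas phase stands at 8.0 kcal/mol above the minimum at the reactant end of the path; O7-C1 is 1.56 Å long (bond order 0.87).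

Next comes the top of the climb. Where does the transition state lie? The transition state lies at 52% of the stretch of the path in which the bonds change. Judged by how far the bond changes have come, the transition state is central.

How high is that top? The climb comes out as a 19.3 kcal/mol barrier in electronic energy above the minimum at the reactant end of the path at B3LYP-D3(BJ)/def2-SVP in the gas phase. Beside it stands a 23.3 kcal/mol barrier in electronic energy above the minimum at the reactant end of the path at ωB97M-V/def2-TZVP//B3LYP-D3(BJ)/def2-SVP in the gas phase.

In how many stages do the bonds change? Along the path the bonds change in one stage.

And at what point of the stretch is O7-C1 at the middle of its change? O7-C1 reaches half of its change at 54% of the stretch of the path in which the bonds change.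

The next point to read is again on O7-C1. 72% into the stretch of the path in which the bonds change, the electronic energy at B3LYP-D3(BJ)/def2-SVP in the gas phase stands at 16.0 kcal/mol above the minimum at the reactant end of the path; O7-C1 is 2.08 Å long (bond order 0.30). At 72% of that stretch the path is not yet at its end: the energy there lies 45.0 kcal/mol above the minimum at the product end of the path. The calculation finds a reaction energy of -29.0 kcal/mol in electronic energy between the minima at the two ends of the path at B3LYP-D3(BJ)/def2-SVP in the gas phase.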